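Start with the bonds. Two bonds have to form when `COC(=O)[N-:9][N+:4](C)=[CH2:5]` meets `COC[CH:7]=[CH2:3]`: one at C5 and one at N9. C5-N4 drops to a single bond, and C3-C7 drops to a single bond. Where do the new bonds land? Look at the alkene: C7 carries the methoxymethyl group, and C3 is the methylene end.

That gives you the fork. Join C5 to C3 and N9 to C7, and the substituted carbon ends up at nitrogen, in `COC[C@H:7]1[CH2:3][CH2:5][N:4](C)[N:9]1C(=O)OC`. Join C5 to C7 and N9 to C3, and the substituted carbon ends up at carbon, in `COC[C@@H]1CN(C)N(C(=O)OC)C1`. Each of these products holds a five-membered ring. Each connection then goes by two names, endo and exo, for the shape of its transition state, and those names bring no new bonds with them. You now have four paths to follow.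

What is open? How far has each new bond come at each transition state? How high is each barrier? Which barriers stand apart, and which lie together?

Two notes on terms come next. The bond orders are of Wiberg's kind, in the IAO basis and the charges are IAO charges, at B3LYP-D3(BJ)/def2-SVP. Energies are given in electronic energy at ωB97M-V/def2-TZVP//B3LYP-D3(BJ)/def2-SVP in the gas phase and a barrier is counted from the separated molecules, unless something else is named.

Take the endo substituted carbon at nitrogen path, where C5-C3 and N9-C7 are the new bonds. In the calculation, C5-C3 has covered 36% of the way to its product bond order at the transition state of the endo substituted carbon at nitrogen path, and N9-C7 has covered 26% of the way to its product bond order. This path has a barrier on the endo substituted carbon at nitrogen path of 3.7 kcal/mol in electronic energy above the separated molecules at ωB97M-V/def2-TZVP//B3LYP-D3(BJ)/def2-SVP in the gas phase.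

Now switch the connection and the shape, and you are on the exo substituted carbon at carbon path, with C5-C7 and N9-C3 as the new bonds. Here C5-C7 has covered 32% of the way to its product bond order at the transition state of the exo substituted carbon at carbon path, and N9-C3 has covered 30% of the way to its product bond order. You read off a barrier on the exo substituted carbon at carbon path of 4.7 kcal/mol in electronic energy above the separated molecules at ωB97M-V/def2-TZVP//B3LYP-D3(BJ)/def2-SVP in the gas phase.

Go back to the nitrogen connection in its exo shape. On this path, C5-C3 has covered 33% of the way to its product bond order at the transition state of the exo substituted carbon at nitrogen path, and N9-C7 has covered 25% of the way to its product bond order. It shows a barrier on the exo substituted carbon at nitrogen path of 4.5 kcal/mol in electronic energy above the separated molecules at ωB97M-V/def2-TZVP//B3LYP-D3(BJ)/def2-SVP in the gas phase.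

That leaves the endo shape of the carbon connection. For this one, C5-C7 has covered 33% of the way to its product bond order at the transition state of the endo substituted carbon at carbon path, and N9-C3 has covered 30% of the way to its product bond order. It comes to a barrier on the endo substituted carbon at carbon path of 5.4 kcal/mol in electronic energy above the separated molecules at ωB97M-V/def2-TZVP//B3LYP-D3(BJ)/def2-SVP in the gas phase.

So how do the four compare? Across the series you have a range of 1.7 kcal/mol between the lowest and the highest value of the barrier in electronic energy above the separated molecules at ωB97M-V/def2-TZVP//B3LYP-D3(BJ)/def2-SVP in the gas phase in the series. What about the two nitrogen paths? The barrier in electronic energy above the separated molecules at ωB97M-V/def2-TZVP//B3LYP-D3(BJ)/def2-SVP in the gas phase of the exo substituted carbon at nitrogen path and that of the endo substituted carbon at nitrogen path lie 0.8 kcal/mol apart, which counts as about the same. For those two, the endo substituted carbon at nitrogen path and the exo substituted carbon at nitrogen path lie too close to name a winner.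

And the carbon paths beside them? The barrier in electronic energy above the separated molecules at ωB97M-V/def2-TZVP//B3LYP-D3(BJ)/def2-SVP in the gas phase of the exo substituted carbon at carbon path lies 1.1 kcal/mol above that of the endo substituted carbon at nitrogen path. Set the two exo paths side by side: the barrier in electronic energy above the separated molecules at ωB97M-V/def2-TZVP//B3LYP-D3(BJ)/def2-SVP in the gas phase on the exo substituted carbon at nitrogen path, 4.5 kcal/mol, and that on the exo substituted carbon at carbon path, 4.7 kcal/mol, are about the same. Then set the two endo paths side by side: the barrier in electronic energy above the separated molecules at ωB97M-V/def2-TZVP//B3LYP-D3(BJ)/def2-SVP in the gas phase on the endo substituted carbon at carbon path, 5.4 kcal/mol, is higher than that on the endo substituted carbon at nitrogen path, 3.7 kcal/mol.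

How do the two new bonds stand to each other on the carbon connection? At the transition state of the endo substituted carbon at carbon path, C5-C7 and N9-C3 are about equally far along, and C5-C7 and N9-C3 are about equally far along at the transition state of the exo substituted carbon at carbon path. Where on the way do the transition states lie? The transition state is early in all four paths.

Finally, what do you get at the far side, with the products formed? In rising order of the reaction energy in electronic energy between the separate, relaxed molecules of the two sides at ωB97M-V/def2-TZVP//B3LYP-D3(BJ)/def2-SVP in the gas phase: the exo substituted carbon at nitrogen path, -55.5 kcal/mol; the endo substituted carbon at nitrogen path, -54.4 kcal/mol, and the endo substituted carbon at carbon path, -53.8 kcal/mol, and the exo substituted carbon at carbon path, -53.8 kcal/mol, about the same.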